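A: Start with the drawn structures. In `CO[C:6]([O:2][C@@H:9](OC(C)C)[CH:1]=[CH2:5])=[CH2:4]` the carbon C9 carries an isopropoxy group, the oxygen O2 and the vinyl group made of C1 and C5. O2 leads on to C6, which also bears a methoxy group and the methylene end C4. In `CO[C:6]([O:2][C@@H:9](c1ccccn1)[CH:1]=[CH2:5])=[CH2:4]` the same skeleton has a 2-pyridyl group on C9.

B: And the reaction itself?

A: Here it is for the first of them: `CO[C:6]([O:2][C@@H:9](OC(C)C)[CH:1]=[CH2:5])=[CH2:4]>>CO[C:6](=[O:2])[CH2:4][CH2:5]/[CH:1]=[CH:9]/OC(C)C`. C4-C5 forms and O2-C9 breaks. C6-O2 rises to a double bond, and so does C9-C1, while C4-C6 and C1-C5 drop to single bonds.

B: So the one change sits directly on an atom that gives up a bond. What would one expect from the structures alone?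

A: The forecaster reasoned that C9 would take on partial positive character as its bond to oxygen lengthened. It expected the isopropoxy oxygen to feed a lone pair into that centre. The forecaster judged that the pyridine ring would be a weaker donor toward it. The forecaster expected the isopropoxy member to have the lower barrier and expected a definite gap between the two. Now the barriers. Unless something else is named, barriers are counted from the reactant at its lowest located minimum and given in electronic energy, in the gas phase, at ωB97M-V/def2-TZVP//B3LYP-D3(BJ)/def2-SVP. Each member's transition state is a boat; the chair paths are not compared here. The blind forecast that the isopropoxy member would have the lower barrier holds: the barrier in electronic energy above the reactant at its lowest located minimum at ωB97M-V/def2-TZVP//B3LYP-D3(BJ)/def2-SVP in the gas phase for the isopropoxy member, 21.1 kcal/mol, is lower than that for the 2-pyridyl member, 24.7 kcal/mol. On the size of the gap, the blind forecast of 3.0 kcal/mol for the gap by which the isopropoxy member would lie below the other, both barriers taken in electronic energy above the reactant at its lowest located minimum at ωB97M-V/def2-TZVP//B3LYP-D3(BJ)/def2-SVP in the gas phase, came out 0.6 kcal/mol too small, which counts as a hit.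

B: Give me the difference once more, from one member to the other.

A: The barrier in electronic energy above the reactant at its lowest located minimum at ωB97M-V/def2-TZVP//B3LYP-D3(BJ)/def2-SVP in the gas phase of the isopropoxy member lies 3.6 kcal/mol below that of the 2-pyridyl member.

B: Then the transition states. The group stands on C9, at one end of the breaking bond.

A: Bond orders are Wiberg bond orders in the IAO basis, at B3LYP-D3(BJ)/def2-SVP. Start with O2-C9: the share of its change in bond order that O2-C9 has made at the transition state of the 2-pyridyl member, 48%, is smaller than that at the transition state of the isopropoxy member, 56%.

B: Which bond stands further along inside each member?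

A: At the transition state of the isopropoxy member, O2-C9 is further along than C4-C5. Likewise, at the transition state of the 2-pyridyl member, O2-C9 is further along than C4-C5.

B: What about the forming bond, C4-C5?

A: The two members are about the same in the mean share of their change in bond order that the two forming and breaking bonds have made and the share of its change in bond order that C4-C5 has made, all at the transition state.

B: How evenly do the two bonds change, and where on the path does the saddle point sit?

A: The synchronicity at the transition state of the isopropoxy member, 0.43, is smaller than that at the transition state of the 2-pyridyl member, 0.49. As for its place on the path, the transition state is early in both members.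

B: Where does the step end?

A: The reaction energy in electronic energy between the reactant and the product, each at its lowest located minimum at ωB97M-V/def2-TZVP//B3LYP-D3(BJ)/def2-SVP in the gas phase for the isopropoxy member, -35.1 kcal/mol, is higher than that for the 2-pyridyl member, -38.5 kcal/mol.

B: And the barriers with the method used for the geometries?

A: The barrier in electronic energy above the reactant at its lowest located minimum at B3LYP-D3(BJ)/def2-SVP in the gas phase for the isopropoxy member, 14.3 kcal/mol, is lower than that for the 2-pyridyl member, 17.4 kcal/mol.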